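Let us begin at the reactant end, with nothing yet changed, and simply read the drawing. We have `C[C:4](C)=[CH:9][NH:1][CH:3]=O`. N1 carries a hydrogen and sits between two carbons: on one side the formyl carbon C3, on the other the alkene carbon C9. C9 is doubly bonded to C4, and C4 bears the two methyl groups. The product is `[H]/[N:1]=[CH:9]\[C:4](C)(C)[CH:3]=O`. There the formyl group stands on C4, which has become a quaternary carbon, and N1 is doubly bonded to C9 and still holds its hydrogen.

So the bookkeeping is short. N1-C3 breaks. C4-C3 forms. In the drawings N1-C9 rises to a double bond and C4-C9 drops to a single bond. The formyl carbon travels from one end of the three-atom chain N1, C9, C4 to the other end, and with C3 the reacting atoms make a ring of four atoms at the transition state.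

What do we want to know? How high is the top of the path? Where along the path does it stand? How do the two bonds to C3 compare at that top? And does the path go through in a single sweep?

Two conventions go on the board, and then we walk. For energies, barriers are counted from the minimum at the reactant end of the path; unless something else is named they are given in electronic energy, in the gas phase, at B3LYP-D3(BJ)/def2-SVP. For bonding, bond orders are Wiberg bond orders in the IAO basis.

Now we set off and keep our eyes on C3 and its two partners, N1 and C4. In the calculation, at 25% of the stretch of the path in which the bonds change the electronic energy at B3LYP-D3(BJ)/def2-SVP in the gas phase is 27.8 kcal/mol above the minimum at the reactant end of the path, with C4-C3 at 2.65 Å (bond order 0.03), N1-C3 at 1.43 Å (1.03).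

The next thing to look for is the top itself. As for its place, the transition state lies at 65% of the stretch of the path in which the bonds change. On the character of that point, judged by how far the bond changes have come, the transition state is central. What do the two bonds to C3 look like up there? We find that at 65% of the stretch of the path in which the bonds change the electronic energy at B3LYP-D3(BJ)/def2-SVP in the gas phase is 75.5 kcal/mol above the minimum at the reactant end of the path, with C4-C3 at 2.17 Å (bond order 0.34), N1-C3 at 2.06 Å (0.36). Comparing their progress, at the transition state, C4-C3 is less advanced than N1-C3. For the overall form of the profile, the path runs in one stage.

How high, then? The climb comes out as a barrier of 75.5 kcal/mol in electronic energy above the minimum at the reactant end of the path at B3LYP-D3(BJ)/def2-SVP in the gas phase. On the same geometries, the second method yields a barrier of 74.9 kcal/mol in electronic energy above the minimum at the reactant end of the path at ωB97M-V/def2-TZVP//B3LYP-D3(BJ)/def2-SVP in the gas phase.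

We can also ask where each bond to C3 reaches its midpoint. For the bond to nitrogen, N1-C3 is half changed at 55% of the stretch of the path in which the bonds change. For the bond to carbon, C4-C3 is half changed at 73% of that stretch.

What remains is the far end of the stretch, where we look once again at C3 and ask how it stands toward C4 and toward N1. Here the computed path shows that at 100% of the stretch of the path in which the bonds change the electronic energy at B3LYP-D3(BJ)/def2-SVP in the gas phase is 33.0 kcal/mol above the minimum at the reactant end of the path, with C4-C3 at 1.62 Å (bond order 0.89), N1-C3 at 2.55 Å (0.05).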